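The question is which bonds change in the step `CCC(=O)[C:2]1=[CH:5][N:1](C)[C:8](=[O:6])[C:10]1=[O:7]>>CCC(=O)[C:2](/[CH:5]=[N:1]/C)=[C:10]=[O:7].[C-:8]#[O+:6]`, how far they have come at the transition state, and how high the barrier is.

The forecaster pictured the carbonyl carbon C8 leaving with O6 in one unequal motion of its two ring bonds. The step drawn here, read from left to right, is a loss of carbon monoxide from a pyrrole-2,3-dione to an imidoylketene.

Read from the drawing, the reactant is a five-membered ring of N1, C5, C2, C10 and C8. N1 bears a methyl group and C2 bears a propanoyl group. C8 is bonded to N1, C10 and O6, and C10 is bonded to C8, C2 and O7, so the ring holds two neighbouring carbonyl groups. A third carbonyl group stands in the propanoyl chain. C2 and C5 are joined by the double bond of the ring. Two bonds break, N1-C8 and C8-C10, so C8 departs with O6 as carbon monoxide. The product side counts two molecules, the open chain and carbon monoxide. In the open chain, N1-C5 rises to a double bond, C2-C5 drops to a single bond and C10-C2 rises to a double bond. C2, C10 and O7 thus make up the ketene unit, while C5 and N1 make up the imine unit.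

The forecaster reasoned that a bond between two carbonyl carbons would be weakened by the adjacent dipoles. It thought that C10 would need only a slight twist to become a ketene carbon. C8-C10 was therefore expected to be well along toward rupture at the transition state. The forecaster judged N1-C8 to be an amide bond strengthened by donation from the nitrogen lone pair. That bond should lag and stay stretched but clearly bonded. The forecaster argued that two ring bonds must be sacrificed for one new pi bond and the triple bond of the departing molecule. The height of the barrier was expected to come from that trade. The transition state as a whole should stand central between ring and open chain.

In the calculation, the path has a single stage. How far does the departing carbon stand from its two ring neighbours at the saddle point? For the bond to nitrogen, the optimised structures have an N1-C8 distance of 1.41 Å at the reactant end of the path and an N1-C8 distance of 2.16 Å at the transition state. The forecast of 1.75 Å for N1-C8 proved 0.41 Å too short. Its neighbour in the ring shows a C8-C10 distance of 1.57 Å at the reactant end of the path and a C8-C10 distance of 2.29 Å at the transition state. The forecast of 2.15 Å for C8-C10 proved 0.14 Å too short, which counts as a hit.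

What happens to the bonding around these two stretched contacts? By bond order is meant the Wiberg bond order in the IAO basis, by charge the IAO charge, at B3LYP-D3(BJ)/def2-SVP. The ring bonds that remain show an N1-C5 bond order of 1.80 at the transition state, a C2-C5 bond order of 1.10 and a C10-C2 bond order of 1.45. The two ring carbonyl groups show a C8-O6 bond order of 2.37 and a C10-O7 bond order of 2.01. The departing carbon has a charge of 0.38 e on C8 at the reactant end of the path and a charge of 0.19 e on C8 at the transition state. Its nitrogen neighbour has a charge of -0.14 e on N1 at the reactant end of the path and a charge of -0.22 e on N1 at the transition state. Its carbon neighbour has a charge of 0.30 e on C10 at the reactant end of the path and a charge of 0.44 e on C10 at the transition state.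

How far have the two breaking bonds come? The bond order of N1-C8 at the transition state, 0.27, and that of C8-C10, 0.23, are about the same. N1-C8 stands at 77% of its change in bond order at the transition state, and C8-C10 stands at 73% of its change in bond order. The two breaking bonds have made 75% of their change in bond order on average. On the overall position of the saddle point, the blind forecast that the transition state would be central does not hold: this is a late transition state.

What does the step cost in energy? Turning to that question, unless the sentence names something else, read every energy as electronic energy at ωB97M-V/def2-TZVP on geometries from B3LYP-D3(BJ)/def2-SVP in the gas phase and every barrier as measured from the minimum at the reactant end of the path. The step as a whole carries a reaction energy of 25.2 kcal/mol at ωB97M-V/def2-TZVP//B3LYP-D3(BJ)/def2-SVP in the gas phase, in electronic energy, between the minima at the two ends of the path. What does a continuum medium do to the climb? Going from the gas phase to a conductor-like polarizable continuum model of toluene at B3LYP-D3(BJ)/def2-SVP, in electronic energy, raises the barrier, counted from the reactant at its lowest located minimum, by 3.2 kcal/mol. Going from the gas phase to a conductor-like polarizable continuum model of acetonitrile at B3LYP-D3(BJ)/def2-SVP, in electronic energy, raises the barrier, counted from the reactant at its lowest located minimum, by 5.9 kcal/mol. For the height of the barrier itself, on the geometries optimised at B3LYP-D3(BJ)/def2-SVP, the saddle point's and those of the minima on both sides, the barrier in electronic energy above the minimum at the reactant end of the path in the gas phase comes to 40.8 kcal/mol at B3LYP-D3(BJ)/def2-SVP, 40.4 kcal/mol at M06-2X/6-31G(d), 38.4 kcal/mol at M06-2X/def2-TZVP, 48.8 kcal/mol at PBE0-D3(BJ)/def2-SVP and 38.8 kcal/mol at ωB97M-V/def2-TZVP. The blind forecast of 38.0 kcal/mol for the barrier in electronic energy above the minimum at the reactant end of the path at ωB97M-V/def2-TZVP//B3LYP-D3(BJ)/def2-SVP in the gas phase proved 0.8 kcal/mol too low, which counts as a hit.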